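In `CC(=O)OC[C:1](=[CH2:9])[CH2:6][O:8][S@@:5](C)=O>>CC(=O)OC[C:1]([CH2:9][S@:5](C)(=O)=[O:8])=[CH2:6]`, the bond to be made is C9-S5 and the bond to be broken is C6-O8. As drawn, from left to right, this step is a [2,3] rearrangement of an allyl sulfinate to an allyl sulfone. The reactant `[CH2:9]=[C:1](COC(C)=O)[CH2:6][O:8][S@@:5](C)=O` is built on a three-carbon allyl unit: C1 is the central alkene carbon, joined by a double bond to the methylene C9 and by a single bond to the methylene C6, which carries O8. O8 links C6 to S5, and S5 bears a methyl group and a doubly bonded oxygen and is drawn as a stereocentre. The third substituent of C1 is another methylene, which carries an acetate ester through its oxygen. In the product `[CH2:6]=[C:1](COC(C)=O)[CH2:9][S:5](C)(=O)=[O:8]`, C9 is a methylene bonded to S5, and C6 is the terminal alkene carbon. C1-C6 rises to a double bond, C9-C1 drops to a single bond, and O8-S5 rises to a double bond; S5 carries two doubly bonded oxygens, the methyl group and C9. At the saddle point, the reacting atoms C1, C9, S5, O8 and C6 form a ring of five atoms. As its zero a barrier has the reactant at its lowest located minimum; every structure stays as optimised in the gas phase; a solvent model changes the energy alone; one level serves throughout, B3LYP-D3(BJ)/def2-SVP, and the energies are electronic. In the gas phase this step's barrier is 34.9 kcal/mol; in a conductor-like polarizable continuum model of toluene it is 32.7 kcal/mol, a shift of -2.2 kcal/mol with the change of medium. Among the steps counted for the class, 96 in all, the shifts centre on a median of -1.7 kcal/mol, with eight of ten inside -2.4 kcal/mol to -1.4 kcal/mol; this step, itself counted, lies within that span. For a further step that belongs to this class, the barrier in the conductor-like model of toluene is estimated as the one in the gas phase less 1.7 kcal/mol; the margin that goes with the estimate is 0.7 kcal/mol (so far does the span reach from its median); the margin takes up the spread of the shift: how near a continuum model comes to a real solvent is another matter. On the present step 34.9 kcal/mol less 1.7 kcal/mol comes out at 33.2 kcal/mol; the calculation in the conductor-like model of toluene gives 32.7 kcal/mol; the two lie 0.5 kcal/mol apart, inside the margin; had nothing been taken off, 2.2 kcal/mol would lie between the two.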